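The cyanomethyl member: `C[C:2](=[O:4])[N:5](C)[Si:9](C)(C)CC#N>>C/[C:2]([O:4][Si:9](C)(C)CC#N)=[N:5]\C`

The 3-furyl member: `C[C:2](=[O:4])[N:5](C)[Si:9](C)(C)c1ccoc1>>C/[C:2]([O:4][Si:9](C)(C)c1ccoc1)=[N:5]\C`

As drawn, from left to right, either reaction is a 1,3-shift of a silyl group from nitrogen to oxygen.

What stays the same in both reactions is the amide and most of the silyl group on its nitrogen. Each starting molecule is an acetamide: the carbonyl carbon C2 carries a methyl group and is double-bonded to O4, and it is joined to the nitrogen N5. N5 carries a methyl group of its own and the silicon atom Si9, which holds two further methyl groups. The Si9-O4 bond forms and the Si9-N5 bond breaks. In the same step the C2-O4 bond drops to a single bond and the N5-C2 bond rises to a double bond.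

The one group that is changed is the last substituent on Si9. In the cyanomethyl member it is a methylene carbon bearing a cyano group. In the 3-furyl member it is a furan ring of four carbons and one oxygen, attached through a ring carbon that has no bond to the ring oxygen. Either group stands directly on Si9, the atom that gains one bond and loses another. Each product is a silyl imidate: O4 bears the silyl group, and N5 is an imine nitrogen with its methyl group.

The geometries come from B3LYP-D3(BJ)/def2-SVP for both levels; the kind of energy and the medium stay the same throughout: electronic energy, in the gas phase; at 1.0 kcal/mol or less a gap counts as too close to call; for either member a barrier is the height above the reactant at its lowest located minimum.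

For the cyanomethyl member the barrier at M06-2X/def2-TZVP is 14.8 kcal/mol, for the 3-furyl member it is 17.0 kcal/mol, a gap of 2.2 kcal/mol with the cyanomethyl member as the lower.

The barriers at ωB97M-V/def2-TZVP are 13.7 kcal/mol for the cyanomethyl member and 15.7 kcal/mol for the 3-furyl member: the cyanomethyl member has the lower barrier, by 2.0 kcal/mol.

From M06-2X/def2-TZVP to ωB97M-V/def2-TZVP the cyanomethyl member's barrier moves by -1.1 kcal/mol and the 3-furyl member's by -1.3 kcal/mol; the 3-furyl member's barrier less the cyanomethyl member's makes a gap of +2.2 kcal/mol before the change and of +2.0 kcal/mol after, a move of 0.2 kcal/mol.

With 244 pairs of 171 reactions of this class counted, the median size of a barrier's move is 1.3 kcal/mol, that of a gap's move 0.3 kcal/mol; 0.7 kcal/mol or less is the move of eight gaps in ten; where the gap is called at M06-2X/def2-TZVP, in 154 pairs, the order holds at ωB97M-V/def2-TZVP in 135, turns in none and is too close to call in 19; the count takes in this pair too.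

Should a further pair of this class come up, what the gap is at M06-2X/def2-TZVP serves as the estimate at ωB97M-V/def2-TZVP, and eight of ten stay within 0.7 kcal/mol of that; a barrier by itself moves by 1.3 kcal/mol in the median, at least twice as far as a gap (0.3 kcal/mol); none of these numbers says how accurate either level is.

Worked on this pair: a move of 0.2 kcal/mol, within the allowance of 0.7 kcal/mol; and the order stands: the lower barrier is the cyanomethyl member's at M06-2X/def2-TZVP and at ωB97M-V/def2-TZVP.

How often such an estimate holds was counted on some computed cases of the class; for further cases it may hold less often.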